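The forecaster reasoned that the incoming anion would make a poor base and should gain little from taking a proton. It reasoned as well that the substrate is a plain secondary alkyl bromide and that nothing near the reacting carbons would help. From these points the forecaster expected a barrier that would stand high among eliminations. With a weak base and a good leaving group, the forecaster argued that the saddle point should come late. It pictured the proton as already passed over to the base by a good part, and it expected the new bond to hydrogen to be fairly short. The old bond from carbon to hydrogen was expected to be clearly stretched.

Now let us draw the thing on the board ourselves. The whole step is `[Br-:6].C1C[C@H:4]([Br:3])[CH2:2]C1>>[BrH:6].[Br-:3].C1C[CH:4]=[CH:2]C1`. To fix the names, partner A is `[Br-]`, which bears Br6, and partner B is `[Br:3][CH:4]1CCC[CH2:2]1`, which bears C2, Br3, C4 and H2. Partner B is a five-membered carbon ring with one bromine on it. Reading the drawing, Br6-H2 forms, H2-C2 breaks and C4-Br3 breaks. The ring comes out as `C1=CCCC1`, and the saddle point we look at is the anti one.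

We begin with the geometry around the hydrogen. The optimised saddle point has Br6-H2 measuring 1.82 Å at the transition state. On that distance, the forecast of 1.72 Å for Br6-H2 is 0.10 Å shorter than the calculated value and counts as a hit. On the other side of the same hydrogen we find H2-C2 measuring 1.35 Å, against H2-C2 measuring 1.10 Å at the reactant end of the path. The blind forecast of 1.42 Å for H2-C2 at the transition state is 0.07 Å longer than the calculated value and counts as a hit. The leaving group is next: the calculation places C4-Br3 measuring 3.43 Å, where the starting structure has C4-Br3 measuring 2.03 Å at the reactant end of the path.

Lengths are one way to ask how far each bond has come, and bond orders are another. A word on definitions: the charges are IAO charges and the bond orders are of Wiberg's kind, in the IAO basis, at B3LYP-D3(BJ)/ma-def2-SVP (with p functions on hydrogen). Counted in that way, C4-Br3 has covered 96% of the way to its product bond order at the transition state. For the hydrogen's two bonds, Br6-H2 has covered 45% of the way to its product bond order, and H2-C2 has covered 55% of the way to its product bond order. Over all of them, the three forming and breaking bonds have made 65% of their change in bond order on average. Where does that put the saddle point on the path? The blind forecast that the transition state would be late holds: the saddle point is late.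

What moves at the top of the pass? The structure has a single imaginary frequency of 517i cm-1. Within that motion, of the stretching of the three forming and breaking bonds in the imaginary mode, H2-C2 makes up 50%, and of the stretching of the three forming and breaking bonds in the imaginary mode, C4-Br3 makes up 1%.

The charges can be followed on the two bromines. The leaving group goes from Br3 with a charge of -0.20 e at the reactant end of the path to Br3 with a charge of -0.96 e at the transition state. The base goes from Br6 with a charge of -0.98 e at the reactant end of the path to Br6 with a charge of -0.61 e at the transition state.

That leaves the height of the pass. Our convention for the energies is this: barriers are counted from the complex of the two partners; the geometries were optimised in that medium too; unless something else is named they are given in electronic energy, in a conductor-like polarizable continuum model of acetonitrile, at ωB97M-V/def2-TZVP//B3LYP-D3(BJ)/ma-def2-SVP (with p functions on hydrogen). The two ends of the path are separated by a reaction energy of 18.1 kcal/mol in electronic energy between the minima at the two ends of the path at ωB97M-V/def2-TZVP//B3LYP-D3(BJ)/ma-def2-SVP (with p functions on hydrogen) in a conductor-like polarizable continuum model of acetonitrile. For the climb itself the calculation gives a barrier in electronic energy above the complex of the two partners at ωB97M-V/def2-TZVP//B3LYP-D3(BJ)/ma-def2-SVP (with p functions on hydrogen) in a conductor-like polarizable continuum model of acetonitrile that comes to 27.4 kcal/mol. Set against this number, the blind forecast of 26.0 kcal/mol for the barrier in electronic energy above the complex of the two partners at ωB97M-V/def2-TZVP//B3LYP-D3(BJ)/ma-def2-SVP (with p functions on hydrogen) in a conductor-like polarizable continuum model of acetonitrile lies 1.4 kcal/mol under the calculated value and counts as a hit.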